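`CCC[C:3]#[N+:9][S-:2].C/[N:7]=[CH:1]/CC(F)(F)F`

One position changes here, the group on C3, and I start there. Four groups are tried on it: propyl, (methoxycarbonyl)methyl, 1,3-dioxolan-2-yl and methoxymethyl. The partner stays the same imine throughout, `C/[N:7]=[CH:1]/CC(F)(F)F`. Its nitrogen N7 carries a methyl group. Its carbon C1 carries a chain that ends in three fluorine atoms.

I draw one member in full, the propyl one: `CCC[C:3]#[N+:9][S-:2].C/[N:7]=[CH:1]/CC(F)(F)F>>CCC[C:3]1=[N:9][S:2][C@@H:1](CC(F)(F)F)[N:7]1C`. Now I read it atom by atom. The reactant `CCC[C:3]#[N+:9][S-:2]` has C3 triple-bonded to N9, and N9 bonded to S2. N9 bears the formal positive charge and S2 the formal negative one. Two bonds form: C3-N7 and S2-C1. N7-C1 drops to a single bond. C3-N9 is drawn triple on the left and double on the right. N9 and S2 stay bonded. Nothing is drawn as breaking. The product `CCCC1=NS[C@@H](CC(F)(F)F)N1C` holds a five-membered ring. Its formal charges are gone.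

The same labels and the same bond changes serve all four members. In the order (methoxycarbonyl)methyl, 1,3-dioxolan-2-yl, methoxymethyl, the other three reactants are `COC(=O)CC#[N+][S-]`, `[S-][N+]#CC1OCCO1` and `COCC#[N+][S-]`.

Where exactly do they differ? The difference starts at the carbon attached to C3. That carbon takes part in no new bond. I sort the groups by where their oxygen sits. In the 1,3-dioxolan-2-yl member the attached carbon stands between two ring oxygens. In the methoxymethyl member it bears one oxygen, that of the methoxy group. In the (methoxycarbonyl)methyl member it is a methylene carbon, and the oxygens begin one atom out, at the ester group. The propyl group holds carbon and hydrogen alone. That makes three sorts: oxygen on the attached carbon for two members, oxygen one atom out for one member, and none for one member.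

What I can say from the drawing stops here. With the bonds all alike, what can change from member to member? The height of the climb. How far the new bonds have come at the saddle point. The charge on the atoms. The energy of the whole step. I take these one at a time and keep the answers open.

How high is each climb? I fix how to read the energies: unless the sentence names something else, read every energy as electronic energy at ωB97M-V/def2-TZVP on geometries from B3LYP-D3(BJ)/def2-SVP in the gas phase and every barrier as measured from the separated molecules. The calculation lines up the four climbs, in rising order of the barrier in electronic energy above the separated molecules at ωB97M-V/def2-TZVP//B3LYP-D3(BJ)/def2-SVP in the gas phase: the 1,3-dioxolan-2-yl member, -1.8 kcal/mol, and the (methoxycarbonyl)methyl member, -1.2 kcal/mol, about the same; the methoxymethyl member, 2.0 kcal/mol; the propyl member, 3.4 kcal/mol. The spread is a range of 5.2 kcal/mol between the lowest and the highest value of the barrier in electronic energy above the separated molecules at ωB97M-V/def2-TZVP//B3LYP-D3(BJ)/def2-SVP in the gas phase in the series. Beside it I place a range of 5.9 kcal/mol between the lowest and the highest value of the barrier in electronic energy above the separated molecules at B3LYP-D3(BJ)/def2-SVP in the gas phase in the series.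

Now I look for what moves along with those numbers. Charges and bond orders need a reading of their own: charges are IAO charges and bond orders are Wiberg bond orders in the IAO basis, at B3LYP-D3(BJ)/def2-SVP.

Where on the path does the saddle point sit? The transition state is early in all four members.

How far have C3-N7 and S2-C1 come there? The two forming bonds have made 24% of their change in bond order on average at the transition state of the propyl member, and the two forming bonds have made 22% of their change in bond order on average at the transition state of the (methoxycarbonyl)methyl member. For the remaining pair, the two forming bonds have made 19% of their change in bond order on average at the transition state of the 1,3-dioxolan-2-yl member, and the two forming bonds have made 23% of their change in bond order on average at the transition state of the methoxymethyl member.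

How evenly do these two bonds change? I note a synchronicity of 0.89 at the transition state of the propyl member and a synchronicity of 0.85 at the transition state of the (methoxycarbonyl)methyl member. For the remaining pair I note a synchronicity of 0.74 at the transition state of the 1,3-dioxolan-2-yl member and a synchronicity of 0.81 at the transition state of the methoxymethyl member.

Now C3 itself, the atom that carries the group. In the calculation, in rising order of the charge on C3 at the transition state: the 1,3-dioxolan-2-yl member, 0.13 e, and the methoxymethyl member, 0.14 e, about the same; the (methoxycarbonyl)methyl member, 0.17 e, and the propyl member, 0.17 e, about the same. Does that charge go along with the barrier here?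

Among the four members, in two of the three pairs that differ in both, the lower barrier in electronic energy above the separated molecules at ωB97M-V/def2-TZVP//B3LYP-D3(BJ)/def2-SVP in the gas phase goes with the less positive charge on C3 at the transition state, in the other one with the more positive: the two do not go one way together; in two further pairs the barrier differs though that charge does not.

Next come three further atoms of the new ring. I write down N7 with a charge of -0.25 e at the transition state of the propyl member and N7 with a charge of -0.23 e at the transition state of the 1,3-dioxolan-2-yl member. I add S2 with a charge of -0.10 e at the transition state of the propyl member and S2 with a charge of -0.11 e at the transition state of the 1,3-dioxolan-2-yl member. Then I take C1 with a charge of 0.02 e at the transition state of the propyl member and C1 with a charge of 0.03 e at the transition state of the 1,3-dioxolan-2-yl member.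

One quantity remains, the energy of the whole step. Each member closes to its own product. For those products, in rising order of the reaction energy in electronic energy between the separate, relaxed molecules of the two sides at ωB97M-V/def2-TZVP//B3LYP-D3(BJ)/def2-SVP in the gas phase: the (methoxycarbonyl)methyl member, -50.4 kcal/mol, and the 1,3-dioxolan-2-yl member, -49.9 kcal/mol, about the same; the methoxymethyl member, -48.3 kcal/mol; the propyl member, -44.9 kcal/mol. Does the reaction energy go along with the barrier here?

Among the four members, in every pair that differs in both, the lower barrier in electronic energy above the separated molecules at ωB97M-V/def2-TZVP//B3LYP-D3(BJ)/def2-SVP in the gas phase goes with the lower reaction energy between the separate, relaxed molecules of the two sides.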